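`[H]/[N:4]=[C:8](O)/[CH:3]=[CH:9]/N.C=[CH2:5]`

Which bonds have to be made and broken among C9, C5, N4 and H5 when these two molecules meet? The drawn reaction names them: `[H]/[N:4]=[C:8](O)/[CH:3]=[CH:9]/N.C=[CH2:5]>>C=[CH:5][CH:9](N)/[CH:3]=[C:8](/O)[NH2:4]`. The steps of one class all share one pattern of changing bonds between the same elements; in this step a carbon-carbon bond forms, a hydrogen-nitrogen bond forms, a carbon-hydrogen bond breaks, a carbon-carbon single bond becomes a double bond, a carbon-carbon double bond becomes a single bond and a carbon-nitrogen double bond becomes a single bond; the members are steps that start from two molecules, taken from a public data set and computed anew. The class takes in which changing bonds share an atom and leaves out all else in a structure; in size the members go up to 9 non-hydrogen atoms.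

What are the two molecules? One, `[H]/[N:4]=[C:8](O)/[CH:3]=[CH:9]/N`, carries a chain of N4, C8, C3 and C9, with a double bond between N4 and C8, a single bond between C8 and C3, and a double bond between C3 and C9. N4 bears one hydrogen, C8 a hydroxyl group, C3 one hydrogen, and C9 one hydrogen and an amino group. The other molecule, `C=[CH2:5]`, is ethene; C5 is one of its two carbons, and H5 is one of the two hydrogens on C5.

What happens at each bond? Between the two molecules, C9-C5 forms. H5 changes partner: C5-H5 breaks and N4-H5 forms. Along the chain, C9-C3 drops to a single bond, C8-C3 rises to a double bond, and C8-N4 drops to a single bond.

What shape do the reacting atoms take? At the saddle point they form a ring of six atoms.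

What is new in the product, `C=[CH:5][CH:9](N)/[CH:3]=[C:8](\[NH2:4])O`? C9 is now a saturated carbon that bears a vinyl group through C5, beside its amino group and its hydrogen. C8 now bears two groups on its double bond to C3: the hydroxyl group and an amino group built on N4.

The two barriers told here count from the separated molecules; in this class two molecules meet at the saddle point; all at B3LYP-D3(BJ)/def2-SVP, geometries and harmonic frequencies too, as ideal gases at 298.15 K and 1 atm each. To the electronic barrier are added the changes in zero-point energy and thermal enthalpy and the entropy term, which is minus the temperature times the change in entropy. +9.9 kcal/mol: that is the correction of this step, whose barrier is 35.5 kcal/mol in electronic energy and 45.4 kcal/mol in free energy. By itself the entropy term is +11.8 kcal/mol: two molecules that moved freely are one unit at the saddle point, and that motion is now vibration. Four in five of 48 counted steps of the class show a correction from +8.0 kcal/mol to +11.2 kcal/mol, median +10.1 kcal/mol; this step's correction lies inside that range. Adding 10.1 kcal/mol to the electronic barrier of each of these steps gave the one in free energy to within 2.1 kcal/mol in at least four cases in five: the margin to keep. Tried on this step: 35.5 kcal/mol and 10.1 kcal/mol add up to 45.6 kcal/mol; the calculation gives 45.4 kcal/mol: 0.2 kcal/mol off, inside the margin. B3LYP-D3(BJ)/def2-SVP puts this step's electronic barrier too low: on the same geometries ωB97M-V/def2-TZVP gives 42.6 kcal/mol.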